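`C[C:4](C)=[CH:1]N.[H]/N=[C:8](\C)[NH2:5]`

The ring to watch has four atoms at the saddle point, C8, C1, C4 and N5, and they come from this reaction as drawn: `C[C:4](C)=[CH:1]N.[H]/N=[C:8](\C)[NH2:5]>>[H]/N=[C:8](\C)[C@H:1](N)[C:4](C)(C)[NH2:5]`. On the left, C1 carries an amino group and a hydrogen and is double-bonded to C4, which carries two methyl groups. In the partner, C8 carries a methyl group, a doubly bonded nitrogen with its hydrogen, and the amino nitrogen N5. Reading across to the product, C8-C1 forms, N5-C4 forms, C8-N5 breaks, and C4-C1 drops to a single bond. So the amino nitrogen ends up on C4, and C8 ends up on C1 with its doubly bonded nitrogen still attached.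

Anyone planning around this step has two questions. How high is the barrier for this four-atom exchange? And how far does that number differ from level to level on the same geometries?

The saddle point and the minima on both sides were optimised at B3LYP-D3(BJ)/def2-SVP in the gas phase. Every other level below is a single point on those geometries. For the numbers, energies are given in electronic energy at B3LYP-D3(BJ)/def2-SVP in the gas phase, unless something else is named, and a barrier is counted from the separated molecules. On the optimised structures, the calculation gives a barrier of 53.0 kcal/mol in electronic energy above the separated molecules at B3LYP-D3(BJ)/def2-SVP in the gas phase.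

With the dispersion term left out, the same geometries carry a barrier of 61.5 kcal/mol in electronic energy above the separated molecules at B3LYP/def2-SVP//B3LYP-D3(BJ)/def2-SVP in the gas phase. Two further levels change both the functional and the basis set. The first of them yields a barrier of 59.0 kcal/mol in electronic energy above the separated molecules at M06-2X/def2-TZVP//B3LYP-D3(BJ)/def2-SVP in the gas phase. The other yields a barrier of 57.0 kcal/mol in electronic energy above the separated molecules at ωB97M-V/def2-TZVP//B3LYP-D3(BJ)/def2-SVP in the gas phase.

Now for the shifts against the level of the optimisation, taken in the same order. Starting with the dispersion term, at B3LYP-D3(BJ)/def2-SVP, in electronic energy, the D3(BJ) dispersion term lowers the barrier, counted from the separated molecules, by 8.5 kcal/mol. For the next level in that order, in electronic energy in the gas phase, the change from B3LYP-D3(BJ)/def2-SVP to M06-2X/def2-TZVP//B3LYP-D3(BJ)/def2-SVP raises the barrier, counted from the separated molecules, by 6.0 kcal/mol. For the last one, in electronic energy in the gas phase, the change from B3LYP-D3(BJ)/def2-SVP to ωB97M-V/def2-TZVP//B3LYP-D3(BJ)/def2-SVP raises the barrier, counted from the separated molecules, by 4.0 kcal/mol.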